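`[CuH:4]<-1(<-[CH:3](Cn2/c(=N/N=C/c3sc(cc3)[N+]([O-])=O)scc2C)=[CH2:2]1)<-[C]1N(c2c(C)cc(cc2C)C)C=CN1c1c(C)cc(C)cc1C`

Next to Cu4 I find a hydride, H4, then an alkene held side-on through C3 and C2, then a carbene carbon. Let me set down the whole step. `[CuH:4]<-1(<-[CH:3](Cn2/c(=N/N=C/c3sc(cc3)[N+]([O-])=O)scc2C)=[CH2:2]1)<-[C]1N(c2c(C)cc(cc2C)C)C=CN1c1c(C)cc(C)cc1C>>[Cu:4]([CH2:2][CH2:3]Cn1c(cs/c1=N\N=C\c1sc([N+]([O-])=O)cc1)C)<-[C]1N(c2c(C)cc(C)cc2C)C=CN1c1c(cc(C)cc1C)C`. What happens here is the shift of a hydride from copper to the inner carbon of a bound alkene. Now I read the labels with care. C3 is the inner carbon, and it carries a methylene group joined to the nitrogen of a sulfur-containing ring. C2 is the end carbon of the alkene. That sulfur-containing ring bears a methyl group and an azine chain, and the chain ends in a second sulfur ring with a nitro group. The ligands of Cu4 at the start include a dimesityl imidazolylidene carbene. By the drawing, C3-H4 forms while Cu4-H4 and Cu4-C3 break. At the end of the drawing, Cu4 holds C2 and the carbene carbon. Which way does the hydride add across the alkene? The direction of addition was set by the drawing and not found by the calculation, and the direction with Cu4 on C3 is not told here. Does the hydride take another group of the molecule first? Whether the hydride would take another group of the molecule first was not examined. What spin state do I take? The complex was computed as a singlet throughout. The origin of geometries and energies is OrbMol v2, which is a neural network potential; it was trained to reproduce ωB97M-V/def2-TZVPD, and a small network, taught at that level on copper hydride insertions that leave copper on the inner carbon and on like steps at other metals, but on none that leave copper on the end carbon, corrected both geometries and energies. I begin with the bond that carries the hydride. Cu4-H4 is 1.57 Å in the starting form and 1.62 Å at the top of the barrier. Next comes the hold on the inner carbon. In the starting form Cu4-C3 is 2.04 Å, at the top of the barrier 2.03 Å. Then I check the alkene itself. In the starting form C3-C2 is 1.38 Å, at the top of the barrier 1.45 Å. Last comes the new bond. At the top of the barrier C3-H4 reads 1.55 Å. No bond lengths are quoted for the end, as too few were checked. What does the path cost in energy? Gas-phase electronic energy is meant, measured from the starting minimum. The path passes a saddle point 15.9 kcal/mol above the start. The path started from one starting conformer. Counted from the start, the final form is 19.4 kcal/mol lower. Zero-point energy is left out of the electronic energies, while a hydrogen moves in this step. I keep one limit in view as I finish. Just this one step of the cycle was computed.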